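What could the forecaster see, and what was hidden? It had the reactant `[H]/N=[N:8]\[NH:1][C:6](C)=[CH2:3]` and the product `[H]/N=[N:8]\[CH2:3]/[C:6](C)=[N:1]\[H]`, the list of the bonds that change, and the method. It saw no energy, no distance and no bond order from the calculation.

What do the drawn structures say? In the reactant N8 is bonded to N1, N1 is bonded to C6, and C6 carries a methyl group and a double bond to C3. In the product N8 sits on C3. C3-N8 forms and N1-N8 breaks. C6-C3 drops to a single bond, and N1-C6 rises to a double bond. The four atoms N8, N1, C6 and C3 make up a ring of four at the transition state.

How high did the forecaster think the barrier would be? The forecaster reasoned that a shift through a ring of four atoms is geometrically and orbitally disfavoured, so the barrier should be high. It thought that the weak nitrogen-nitrogen single bond and the polar character of the system would soften this somewhat.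

Where did it put the transition state? The forecaster argued that a shift of this kind makes symmetric demands on the two bonds, so the transition state should be central. It expected both C3-N8 and N1-N8 to stand stretched beyond ordinary single bonds by about the same amount.

What is the geometry at the saddle point? The calculation gives 2.38 Å for C3-N8 and 2.24 Å for N1-N8 at the transition state.

How much bonding is there at these distances? A word on the quantities is needed here: the charges are IAO charges and the bond orders are of Wiberg's kind, in the IAO basis, at B3LYP-D3(BJ)/def2-SVP on the data set's geometries. The calculation gives a C3-N8 bond order of 0.28 at the transition state and an N1-N8 bond order of 0.30. The two bonds of the carbon and nitrogen frame show a C6-C3 bond order of 1.39 and an N1-C6 bond order of 1.37.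

How far has each of the two bonds come? On the shares of change: C3-N8 has made 27% of its change in bond order, and N1-N8 has made 72% of its change in bond order. Set side by side, at the transition state, N1-N8 is further along than C3-N8. For the pair as a whole, on average the two forming and breaking bonds stand at 50% of their change in bond order at the transition state.

Where does the charge sit? The calculation gives a charge of -0.39 e on C3, a charge of -0.52 e on N1 and a charge of 0.08 e on N8.

What convention do the energies use? For everything below, the level is B3LYP-D3/TZVP in the gas phase and the energies are given in electronic energy, unless something else is named; a barrier is counted from the reactant as the data set optimised it on its own. The RGD1 data set reports no path followed from this saddle point at a DFT level; it assigned the saddle point to this reaction with a trained classifier; the energies, at B3LYP-D3/TZVP, are the set's own, and the bond orders and charges are ours, at B3LYP-D3(BJ)/def2-SVP on the set's geometries.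

How high is the climb? The calculation gives a 54.3 kcal/mol barrier in electronic energy at B3LYP-D3/TZVP in the gas phase (above the reactant as the data set optimised it on its own).

What separates the two sides? The calculation gives a -4.1 kcal/mol reaction energy in electronic energy at B3LYP-D3/TZVP in the gas phase (between the molecules of the two sides, each as the data set optimised it on its own). For the way back it gives a 58.4 kcal/mol reverse barrier in electronic energy at B3LYP-D3/TZVP in the gas phase (above the product as the data set optimised it on its own).

What became of the forecast, item by item? On the barrier: the blind forecast of 40.0 kcal/mol for the barrier in electronic energy at B3LYP-D3/TZVP in the gas phase (above the reactant as the data set optimised it on its own) came out 14.3 kcal/mol too low. On the look of the transition state: the blind forecast that the transition state would be central holds: the transition state is central. On the forming bond: the blind forecast of 2.05 Å for C3-N8 at the transition state came out 0.33 Å too short. On the breaking bond: the forecast of 1.85 Å for N1-N8 came out 0.39 Å too short.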